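Both channels share one reactant, `C[C:1](C)(C)/[N+:2](=C/N)[O-:7]`. As drawn, C1 is a quaternary carbon bearing three methyl groups and bonded to N2. N2 carries a formal positive charge, is doubly bonded to a carbon that bears an amino group, and is singly bonded to O7, which carries a formal negative charge. O7 is thus the neighbour of the atom that holds C1, and the methyl hydrogens sit two bonds from C1-N2.

The fork can be read off the products. On channel 1, `C[C:1](C)(C)/[N+:2](=C/N)[O-:7]>>C[C:1](C)(C)[O:7]/[N:2]=C\N`, C1-N2 breaks and C1-O7 forms, and the reacting atoms make a ring of three. The product is one molecule, `CC(C)(C)O/N=C\N`. On channel 2, `C[C:1](C)(/[N+:2](=C/N)[O-:7])[CH3:5]>>C[C:1](C)=[CH2:5].N/C=[N:2]\[OH:7]`, C1-N2 breaks as well, C5-H5 breaks and O7-H5 forms, and C1-C5 rises to a double bond. Here the reacting atoms make a ring of five, and the product side holds two molecules, `C=C(C)C` and `N/C=N\O`.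

From the structures alone, the forecaster reasoned that a tertiary carbon poised over the nitrogen-oxygen bond would have poor overlap with both heteroatoms. It thought that the ability of such a carbon to bear positive charge would help only in part. For the elimination, the forecaster argued that a ring of five would be an easy arrangement, that the negatively charged oxygen should act as a ready base, and that the tertiary carbon should release an alkene readily. The forecaster expected that channel 2 would have the lower barrier by a clear gap.

A note on terms comes before the saddle points are examined: by bond order is meant the Wiberg bond order in the IAO basis, by charge the IAO charge, at B3LYP-D3(BJ)/def2-SVP on the data set's geometries. At the saddle point of the three-membered ring the calculation gives the following shares: C1-N2 has made 68% of its change in bond order at the transition state of channel 1, and C1-O7 has made 25% of its change in bond order. On the two changing bonds: C1-N2 is further along than C1-O7 at the transition state of channel 1. The calculation assigns a charge of 0.32 e on C1 at the transition state of channel 1, beside a charge of -0.14 e on N2 and a charge of -0.58 e on O7. As to its position, the transition state of channel 1 is central.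

The five-membered ring gives another distribution. For the hydrogen, the calculation finds that C5-H5 has made 96% of its change in bond order at the transition state of channel 2, and that O7-H5 has made 92% of its change in bond order. For the bond to nitrogen, C1-N2 has made 7% of its change in bond order. The calculation places a charge of -0.75 e on C5 and a charge of 0.37 e on H5. As to its position, the transition state of channel 2 is late.

The energies need their convention: what follows is electronic energy at B3LYP-D3/TZVP in the gas phase wherever nothing else is named, with each barrier counted from the reactant as the data set optimised it on its own. The energies are the RGD1 data set's own, at B3LYP-D3/TZVP; the set assigned each saddle point to its reaction with a trained classifier and reports no path followed from any of them at a DFT level; bond orders and charges are ours, at B3LYP-D3(BJ)/def2-SVP on the data set's geometries. For the reaction energies the calculation finds that the reaction energy in electronic energy at B3LYP-D3/TZVP in the gas phase (between the molecules of the two sides, each as the data set optimised it on its own) on channel 2, 12.2 kcal/mol, is higher than that on channel 1, -6.3 kcal/mol. For the barriers it gives the gap directly: the barrier in electronic energy at B3LYP-D3/TZVP in the gas phase (above the reactant as the data set optimised it on its own) of channel 2 lies 15.5 kcal/mol above that of channel 1. The verdict of the calculation is that channel 1 is favoured over channel 2, of the channels that the data set holds from this reactant.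

On the two barriers: the blind forecast that channel 2 would have the lower barrier does not hold: the barrier in electronic energy at B3LYP-D3/TZVP in the gas phase (above the reactant as the data set optimised it on its own) on channel 2, 78.6 kcal/mol, is higher than that on channel 1, 63.1 kcal/mol. On the size of the gap: the blind forecast of 15.0 kcal/mol for the gap by which channel 2 would lie below the other, both barriers taken in electronic energy at B3LYP-D3/TZVP in the gas phase (above the reactant as the data set optimised it on its own), came out 30.5 kcal/mol too large.

What sets the two saddle points apart can be asked one quantity at a time. For the charge at the migrating or departing carbon, the calculation finds that the charge on C1 at the transition state of channel 1, 0.32 e, is more positive than that at the transition state of channel 2, 0.16 e. For the nitrogen, the charge on N2 at the transition state of channel 2, 0.10 e, is more positive than that at the transition state of channel 1, -0.14 e. The one bond that breaks on both channels remains. How does the share of its change that C1-N2 has made at the transition state go with the barrier?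

In this pair the lower barrier in electronic energy at B3LYP-D3/TZVP in the gas phase goes with the larger share of its change in bond order that C1-N2 has made at the transition state.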